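`FC(F)[C:4]#[N+:8][S-:1].C[C:9](C)=[CH:6]C=O>>C[C:9]1(C)[C:4](C(F)F)=[N:8][S:1][C@H:6]1C=O`

`FC(F)[C:4]#[N+:8][S-:1].C[C:9](C)=[CH:6]OC(F)(F)F>>C[C:9]1(C)[C:4](C(F)F)=[N:8][S:1][C@@H:6]1OC(F)(F)F`

As drawn, from left to right, either reaction is a 1,3-dipolar cycloaddition of a nitrile sulfide to an alkene.

The single change between the two reactions stands on C6: in the formyl member that carbon bears a formyl group, joined through its carbonyl carbon, and in the trifluoromethoxy member it bears a trifluoromethoxy group, joined through oxygen. The nitrile sulfide is the same molecule in both, a three-atom chain C4-N8-S1 with a triple bond C4-N8, a formal positive charge on N8 and a formal negative charge on S1; C4 also carries a difluoromethyl group. The alkene has a double bond C9-C6, with two methyl groups on C9 and, on C6, one hydrogen and the group that varies. Two bonds form in each reaction: C4-C9 and S1-C6. No bond breaks as drawn. C9-C6 drops to a single bond, and C4-N8, triple in the nitrile sulfide, is a double bond in the product. The varied group stands directly on a reacting atom, the one that receives sulfur. Each product is a five-membered ring of three carbons, one nitrogen and one sulfur, with a carbon-nitrogen double bond in the ring. The ring carbon bonded to sulfur carries a hydrogen and the varied group and is a stereocentre as drawn.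

No lower barrier is named where the two lie within 1.0 kcal/mol; the geometries come from B3LYP-D3(BJ)/def2-SVP for both levels; the barriers are told in electronic energy, in the gas phase; the zero of both barriers is the separated molecules.

The barriers at B3LYP-D3(BJ)/def2-SVP are 2.2 kcal/mol for the formyl member and 3.8 kcal/mol for the trifluoromethoxy member; between the two lies a gap of 1.6 kcal/mol, the formyl member being the lower.

At ωB97M-V/def2-TZVP, the formyl member has a barrier of 7.7 kcal/mol and the trifluoromethoxy member one of 10.1 kcal/mol; between the two lies a gap of 2.4 kcal/mol, the formyl member being the lower.

The formyl member's barrier moves by +5.5 kcal/mol from B3LYP-D3(BJ)/def2-SVP to ωB97M-V/def2-TZVP, the trifluoromethoxy member's by +6.3 kcal/mol; the gap between the two, counted as the trifluoromethoxy member's barrier less the formyl member's, changes from +1.6 kcal/mol to +2.4 kcal/mol, by 0.8 kcal/mol.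

Taking the counted pairs of the class together, 522 pairs of 364 reactions, the same change of level moves a barrier by 5.1 kcal/mol in the median and a pair's gap by 0.4 kcal/mol, sizes without sign; eight of ten gaps move by 0.8 kcal/mol or less; where the gap is called at B3LYP-D3(BJ)/def2-SVP, in 284 pairs, the order holds at ωB97M-V/def2-TZVP in 243, turns in none and is too close to call in 41; this pair is among those counted.

Should a further pair of this class come up, carry the gap over from B3LYP-D3(BJ)/def2-SVP to ωB97M-V/def2-TZVP unchanged and allow 0.8 kcal/mol, which covers eight cases of ten; a single barrier is another matter: its median move, 5.1 kcal/mol, is at least twice the gap's, 0.4 kcal/mol; how true either level is lies outside these numbers.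

This pair's gap moves by 0.8 kcal/mol, within the 0.8 kcal/mol that eight of ten keep; the pair's order holds: the formyl member has the lower barrier at B3LYP-D3(BJ)/def2-SVP and at ωB97M-V/def2-TZVP.

How often such an estimate holds was counted on some computed cases of the class; for further cases it may hold less often.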